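`C[N-:4][N+:1]#[C:6]C(F)(F)F.c1cc([C:7]#[CH:9])co1`

The ring in which the bonds change holds five atoms at the saddle point, N4, N1, C6, C9 and C7, and the step that carries them is `C[N-:4][N+:1]#[C:6]C(F)(F)F.c1cc([C:7]#[CH:9])co1>>C[n:4]1[n:1][c:6](C(F)(F)F)[cH:9][c:7]1-c1ccoc1`. The step drawn here, read from left to right, is a 1,3-dipolar cycloaddition of a nitrile imine to an alkyne.

Read the structures before asking for any energy. On the left, N4 carries the methyl group and a formal negative charge, N1 carries a formal positive charge, and C6 carries the trifluoromethyl group. In the other molecule, C7 carries the furan ring and C9 is the terminal carbon with its hydrogen. Two bonds must form: C6-C9 and N4-C7. What has to be known, then? How high does the saddle point stand above the two molecules, and how much of that number belongs to the level that produced it? A barrier is always a barrier at some level, and a sceptic asks to see it at several.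

The saddle point and the minima on both sides were optimised at B3LYP-D3(BJ)/def2-SVP, and every other level here is a single point on those structures. Here the level is B3LYP-D3(BJ)/def2-SVP in the gas phase, energies are told in electronic energy and a barrier is measured from the separated molecules, save where something else is named. For the saddle point, the calculation finds a 2.4 kcal/mol barrier above the separated molecules, in electronic energy at B3LYP-D3(BJ)/def2-SVP in the gas phase. That is one number from one level. What comes out when the basis set alone is exchanged? The next single point brings a 5.7 kcal/mol barrier above the separated molecules, in electronic energy at B3LYP-D3(BJ)/def2-TZVP//B3LYP-D3(BJ)/def2-SVP in the gas phase. And when the basis set stays and another functional takes over? That single point yields a 2.3 kcal/mol barrier above the separated molecules, in electronic energy at PBE0-D3(BJ)/def2-SVP//B3LYP-D3(BJ)/def2-SVP in the gas phase.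

Where does the product lie against the reactants? For the two relaxed sides, the computed answer is a -116.5 kcal/mol reaction energy between the separate, relaxed molecules of the two sides, in electronic energy at B3LYP-D3(BJ)/def2-SVP in the gas phase. The single point with the other basis set brings a -107.3 kcal/mol reaction energy between the separate, relaxed molecules of the two sides, in electronic energy at B3LYP-D3(BJ)/def2-TZVP//B3LYP-D3(BJ)/def2-SVP in the gas phase. The single point with the other functional brings a -127.4 kcal/mol reaction energy between the separate, relaxed molecules of the two sides, in electronic energy at PBE0-D3(BJ)/def2-SVP//B3LYP-D3(BJ)/def2-SVP in the gas phase.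

What remains to ask is how far each single point stands from the geometry's own level, barrier by barrier. In electronic energy in the gas phase, the change from B3LYP-D3(BJ)/def2-SVP to B3LYP-D3(BJ)/def2-TZVP//B3LYP-D3(BJ)/def2-SVP raises the barrier, counted from the separated molecules, by 3.3 kcal/mol. In electronic energy in the gas phase, the change from B3LYP-D3(BJ)/def2-SVP to PBE0-D3(BJ)/def2-SVP//B3LYP-D3(BJ)/def2-SVP moves the barrier, counted from the separated molecules, by 0.1 kcal/mol: the two values count as about the same.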